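Let us take our time, with nothing on the board but the drawing: `[H]/[N:9]=[N+:5](/C(O)(O)O)[CH2-:7].C[CH3:3]>>C[CH2:3][CH2:7][N:5](C(O)(O)O)[NH2:9]`. The forecaster thought of C7 as the carbanionic carbon that would attack, and of N9 as the basic site that would take up the hydrogen.

Let us fix the names before we go on: partner A is `[H]/[N:9]=[N+:5](\[CH2-:7])C(O)(O)O`, which bears N5, C7 and N9, and partner B is `C[CH3:3]`, which bears H3 and C3. Read off the drawing, C7 and N9 are both bonded to N5, which carries the formal positive charge and also the carbon with three hydroxyl groups. C7 carries the formal negative charge. Two bonds form, C7-C3 and N9-H3, and one breaks, C3-H3. N5-N9 drops to a single bond. The reacting atoms form a ring of five atoms at the transition state, running through C3, H3, N9, N5 and C7.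

Now we follow the forecaster's argument on the board. The forecaster reasoned that the three bonds would change at once across that ring. It argued that ethane would offer nothing to help, with a strong, nonpolar carbon-hydrogen bond that should be hard to polarize. It expected the transfer of the hydrogen across the ring to be demanding while the carbon-carbon bond would still be forming. The forecaster judged that these demands should fix the barrier, despite the strong release of energy it expected. It pictured H3 roughly midway between C3 and N9. The forecaster thought that the release of energy should pull the structure toward the reactants. The need for bond reorganization should keep it near the middle. The forecaster concluded that the transition state would be central.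

Now we turn to the calculation, and we begin with the hydrogen, since everything on the board moves around it. On partner B we find a C3-H3 distance of 1.10 Å at the reactant end of the path and then a C3-H3 distance of 1.44 Å at the transition state. The forecast of 1.38 Å for C3-H3 is 0.06 Å shorter than the calculated value and counts as a hit.

We look next at the other side of the hydrogen. The finished bond on partner A's nitrogen comes out as an N9-H3 distance of 1.02 Å at the product end of the path, and the saddle point has an N9-H3 distance of 1.29 Å at the transition state. The forecast of 1.42 Å for N9-H3 is 0.13 Å longer than the calculated value.

That leaves the bond between the two carbons, which stands as a C7-C3 distance of 2.40 Å, and next comes a C7-C3 distance of 1.54 Å at the product end of the path.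

What does it cost to reach this geometry? Barriers are counted from the separated molecules; unless something else is named they are given in electronic energy, in the gas phase, at ωB97M-V/def2-TZVP//B3LYP-D3(BJ)/def2-SVP. The frontier orbitals go on the board, with the HOMO of partner A at -5.7 eV at B3LYP-D3(BJ)/def2-SVP and the LUMO of partner A at -0.6 eV at B3LYP-D3(BJ)/def2-SVP. Beside them we write the HOMO of partner B at -9.3 eV at B3LYP-D3(BJ)/def2-SVP and the LUMO of partner B at 1.7 eV at B3LYP-D3(BJ)/def2-SVP. The gap from the HOMO of partner A to the LUMO of partner B at B3LYP-D3(BJ)/def2-SVP, 7.4 eV, is smaller than the gap from the HOMO of partner B to the LUMO of partner A at B3LYP-D3(BJ)/def2-SVP, 8.7 eV.

Now for the deformation of the two molecules. The electronic distortion energy of partner B at B3LYP-D3(BJ)/def2-SVP in the gas phase, 35.2 kcal/mol, is larger than that of partner A, 28.7 kcal/mol. Against that stands an electronic interaction energy of -25.8 kcal/mol between the two distorted partners at the transition state at B3LYP-D3(BJ)/def2-SVP in the gas phase. The 28.7 kcal/mol of electronic energy to distort partner A, the 35.2 kcal/mol of electronic energy to distort partner B and the electronic interaction energy of -25.8 kcal/mol between them add up to the barrier of 38.1 kcal/mol in electronic energy above the separated molecules at B3LYP-D3(BJ)/def2-SVP in the gas phase.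

We can now write down the barrier itself. With the saddle point and the minima on both sides kept as optimised at B3LYP-D3(BJ)/def2-SVP, the barrier in electronic energy above the separated molecules in the gas phase comes to 38.1 kcal/mol at B3LYP-D3(BJ)/def2-SVP, 41.5 kcal/mol at M06-2X/def2-TZVP and 40.5 kcal/mol at ωB97M-V/def2-TZVP. On the barrier, the blind forecast of 40.0 kcal/mol for the barrier in electronic energy above the separated molecules at ωB97M-V/def2-TZVP//B3LYP-D3(BJ)/def2-SVP in the gas phase lies 0.5 kcal/mol under the calculated value and counts as a hit.

What remains is the look of the saddle point, and for that we need one convention. Bond orders are Wiberg bond orders in the IAO basis and charges are IAO charges, at B3LYP-D3(BJ)/def2-SVP. Among the forming bonds we read C7-C3 with a bond order of 0.37 at the transition state and N9-H3 with a bond order of 0.49. The breaking bond shows C3-H3 with a bond order of 0.44. Along the chain through N5 we have C7-N5 with a bond order of 1.41 and N5-N9 with a bond order of 1.10.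

The charges are worth a glance, each atom beside its own starting value. At the attacking end we note C7 with a charge of -0.29 e at the reactant end of the path and then C7 with a charge of -0.14 e at the transition state. Ethane's reacting carbon has C3 with a charge of -0.38 e at the reactant end of the path and then C3 with a charge of -0.42 e at the transition state. The moving hydrogen has H3 with a charge of 0.13 e at the reactant end of the path and then H3 with a charge of 0.17 e at the transition state. The receiving nitrogen has N9 with a charge of -0.50 e at the reactant end of the path and then N9 with a charge of -0.47 e at the transition state.

Last, we ask how far each bond has travelled. Along the path the bonds change in one stage. C7-C3 stands at 37% of its change in bond order at the transition state. N9-H3 stands at 54% of its change in bond order, and C3-H3 stands at 54% of its change in bond order. At the transition state, N9-H3 is further along than C7-C3. The calculation assigns the step a synchronicity of 0.89 at the transition state. On average the three forming and breaking bonds stand at 48% of their change in bond order at the transition state. The blind forecast that the transition state would be central holds: the transition state is central.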